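In the step `[CH:1]#[N+:2][CH2-:5].C/[N:8]=[CH:6]/CCC#N>>C[N:8]1[CH2:5][N:2]=[CH:1][C@@H:6]1CCC#N`, a methyl group sits on N8 of the imine, while C6 bears one hydrogen and a chain in which two methylene groups separate a cyano group from C6. As drawn, from left to right, this step is a 1,3-dipolar cycloaddition of a nitrile ylide to an imine. The nitrile ylide `[CH:1]#[N+:2][CH2-:5]` is a chain of three heavy atoms: C1 bears one hydrogen and a triple bond to N2, N2 carries the formal positive charge, and C5, a methylene end, carries the formal negative charge. The imine `C/[N:8]=[CH:6]/CCC#N` offers its double bond between C6 and N8 to the two ends of that chain. Two bonds form: C1-C6 joins the hydrogen-bearing end of the ylide to the imine carbon, and C5-N8 joins the methylene end to the imine nitrogen. C6-N8 drops to a single bond. The product `C[N:8]1[CH2:5][N:2]=[CH:1][C@@H:6]1CCC#N` holds a new five-membered ring of C1, N2, C5, N8 and C6, with a double bond between C1 and N2 and no formal charges; C6 is now a stereocentre, drawn as one enantiomer. Counted from the separated molecules: electronic energies, gas phase, geometries from B3LYP-D3(BJ)/def2-SVP throughout. 4.9 kcal/mol at B3LYP-D3(BJ)/def2-SVP, 6.0 kcal/mol at B3LYP-D3(BJ)/def2-TZVP: this step's barrier moves by +1.1 kcal/mol between the two. Its class, 30 steps computed alike, has a median of +1.7 kcal/mol for that change, with eight of ten from +1.3 kcal/mol to +2.7 kcal/mol: this step lies under the lower end of that span. What carries over to a next step computed alike is the barrier at B3LYP-D3(BJ)/def2-SVP plus the class's median, with an allowance of 1.0 kcal/mol, as an estimate of the barrier at B3LYP-D3(BJ)/def2-TZVP: eight of ten or more of the counted steps lay inside. Two distances for this step: 1.1 kcal/mol between its barriers at B3LYP-D3(BJ)/def2-SVP and at B3LYP-D3(BJ)/def2-TZVP as they stand, 0.6 kcal/mol once the median is added (6.6 kcal/mol): the latter is within the allowance; the allowance is the longer of the span's two sides from the median, so a step beyond the end nearer the median can still lie within the allowance. The 30 steps counted include this step.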